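`C[Se@@:9](=[O:8])[CH2:7]/[CH:5]=[CH:2]/c1cccc(C(F)(F)F)c1`

What has to happen in this selenium compound for O8 to end up on C2?

Start with the bonds that have to be made and broken, and keep the step in front of you: `C[Se@@:9](=[O:8])[CH2:7]/[CH:5]=[CH:2]/c1cccc(C(F)(F)F)c1>>C[Se:9][O:8][C@@H:2](c1cccc(C(F)(F)F)c1)[CH:5]=[CH2:7]`. C2-O8 forms, and C7-Se9 breaks. Those two are the bonds drawn as made and lost, so let us read the rest off the structures slowly. On the left, Se9 carries a methyl group, O8 and the methylene carbon C7. C7 is joined to C5, and C5 is double-bonded to C2, which bears the aromatic ring with its trifluoromethyl group at the meta position. On the right, O8 is bonded to C2 and still to Se9, Se9 keeps its methyl group, and C7 has become the terminal carbon of a new alkene. C5-C7 rises to a double bond, C2-C5 drops to a single bond, and Se9-O8 drops to a single bond. Now count along the chain O8, Se9, C7, C5, C2. At the transition state these five atoms form a ring.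

The step drawn here, read from left to right, is a [2,3]-sigmatropic rearrangement of an allylic sulfoxide or selenoxide (the Mislow-Evans type).

Before we walk along the path, two conventions need saying. Unless the sentence names something else, read every energy as electronic energy at B3LYP-D3(BJ)/def2-SVP in the gas phase and every barrier as measured from the minimum at the reactant end of the path. The charges are IAO charges and the bond orders are of Wiberg's kind, in the IAO basis.

Keep your eye on C2-O8 and C7-Se9, the two bonds from the drawing: 26% of the way along the stretch of the path in which the bonds change, the electronic energy at B3LYP-D3(BJ)/def2-SVP in the gas phase lies 5.3 kcal/mol above the minimum at the reactant end of the path; C2-O8 measures 2.43 Å (bond order 0.12), C7-Se9 measures 2.27 Å (0.61).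

Where does the transition state lie? The transition state lies at 52% of the stretch of the path in which the bonds change.

How high does the path stand at that saddle point? The climb comes out as a barrier of 8.2 kcal/mol at B3LYP-D3(BJ)/def2-SVP in the gas phase, in electronic energy, above the minimum at the reactant end of the path. Beside it stands a barrier of 16.4 kcal/mol at ωB97M-V/def2-TZVP//B3LYP-D3(BJ)/def2-SVP in the gas phase, in electronic energy, above the minimum at the reactant end of the path.

How far have C2-O8 and C7-Se9 changed in bond order at that point? The two forming and breaking bonds have made 43% of their change in bond order at the transition state, on average: by that measure (under 40% early, over 60% late) it is central; where it lies on the way, in per cent of the stretch, is another measure.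

As for the shape of the profile, the path has a single stage.

Now look again at C2-O8 and C7-Se9, on the stretch toward the structure on the right: 97% of the way along the stretch of the path in which the bonds change, the electronic energy at B3LYP-D3(BJ)/def2-SVP in the gas phase lies 5.2 kcal/mol below the minimum at the reactant end of the path; C2-O8 measures 1.47 Å (bond order 0.89), C7-Se9 measures 3.09 Å (0.03).

From the point at 97% of that stretch the energy has 8.5 kcal/mol yet to fall to the minimum at the product end of the path. The step has a reaction energy of -13.7 kcal/mol at B3LYP-D3(BJ)/def2-SVP in the gas phase, in electronic energy, between the minima at the two ends of the path.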